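`CN(C)C(=O)[CH:7]=[N+:5]=[N-:6].FC(F)[C:8]#[CH:4]`

How high is the barrier when this diazo compound meets this alkyne, and what does "the barrier" mean?

Start with what sits on the reacting atoms. C7 carries one hydrogen and the carbonyl carbon of a dimethylamide group, and it is bonded to N5, which is bonded to the terminal nitrogen N6. In the alkyne, C4 carries a hydrogen and C8 carries the difluoromethyl group. The reaction as drawn is `CN(C)C(=O)[CH:7]=[N+:5]=[N-:6].FC(F)[C:8]#[CH:4]>>CN(C)C(=O)[C@H:7]1[N:5]=[N:6][C:8](C(F)F)=[CH:4]1`.

The step drawn here, read from left to right, is a 1,3-dipolar cycloaddition of a diazo compound to an alkyne.

Two bonds form, C7-C4 and N6-C8, and the product holds a five-membered ring of C7, N5, N6, C8 and C4.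

From the structures alone, one would expect the amide group to make the diazo compound a less nucleophilic dipole and to stabilize the reactant, and that should raise the barrier. The forecaster reasoned that the difluoromethyl group should polarize the triple bond and that C4 should be the better site for attack by C7. The forecaster judged the pairing electronically matched. On the overall energy, the forecaster reasoned that trading the triple bond and the dipole for two sigma bonds and a ring should run downhill, and that the lost conjugation between amide and diazo unit should temper this.

Now for the numbers. What follows is electronic energy at ωB97M-V/def2-TZVP on geometries from B3LYP-D3(BJ)/def2-SVP in the gas phase wherever nothing else is named, with each barrier counted from the separated molecules.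

The starting figure is a 17.1 kcal/mol barrier in electronic energy above the separated molecules at ωB97M-V/def2-TZVP//B3LYP-D3(BJ)/def2-SVP in the gas phase. The blind forecast of 19.0 kcal/mol for the barrier in electronic energy above the separated molecules at ωB97M-V/def2-TZVP//B3LYP-D3(BJ)/def2-SVP in the gas phase was 1.9 kcal/mol too high, which counts as a hit.

That same saddle point can be quoted in other kinds of energy. Zero-point vibration enters first, giving an 18.3 kcal/mol barrier in electronic energy with zero-point energy above the separated molecules at ωB97M-V/def2-TZVP//B3LYP-D3(BJ)/def2-SVP in the gas phase.

The enthalpy of activation is the heat content of the transition state minus that of the starting point, with vibrational and thermal terms included. Here the calculation has a 17.8 kcal/mol barrier in enthalpy above the separated molecules at ωB97M-V/def2-TZVP//B3LYP-D3(BJ)/def2-SVP in the gas phase.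

Free energy comes next, and the harmonic treatment yields a 30.6 kcal/mol barrier in free energy (harmonic, 1 atm) above the separated molecules at ωB97M-V/def2-TZVP//B3LYP-D3(BJ)/def2-SVP in the gas phase. Treating the low modes after Grimme yields a 31.8 kcal/mol barrier in free energy (low modes after Grimme, 1 atm) above the separated molecules at ωB97M-V/def2-TZVP//B3LYP-D3(BJ)/def2-SVP in the gas phase. With the standard state changed, the harmonic figure becomes a 28.7 kcal/mol barrier in free energy (harmonic, 1 M) above the separated molecules at ωB97M-V/def2-TZVP//B3LYP-D3(BJ)/def2-SVP in the gas phase. The matching figure with the low modes after Grimme is a 29.9 kcal/mol barrier in free energy (low modes after Grimme, 1 M) above the separated molecules at ωB97M-V/def2-TZVP//B3LYP-D3(BJ)/def2-SVP in the gas phase.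

All of those count from the separated molecules. The second starting point is the complex of the two partners, and this zero brings a 20.7 kcal/mol barrier in electronic energy above the complex of the two partners at ωB97M-V/def2-TZVP//B3LYP-D3(BJ)/def2-SVP in the gas phase. From that complex, the free-energy count gives a 21.9 kcal/mol barrier in free energy (low modes after Grimme, 1 M) above the complex of the two partners at ωB97M-V/def2-TZVP//B3LYP-D3(BJ)/def2-SVP in the gas phase.

How far apart do the two starting points lie?

Counted from the complex of the two partners the barrier in electronic energy at B3LYP-D3(BJ)/def2-SVP in the gas phase is 7.0 kcal/mol higher than counted from the separated molecules. Keep basis-set superposition in mind: with a double-zeta basis, partners that sit close use each other's basis functions, so the complex and the saddle point both come out a few kcal/mol too low relative to the separated molecules.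

Now to where the step leads. The step has a -45.0 kcal/mol reaction energy in electronic energy between the minima at the two ends of the path at B3LYP-D3(BJ)/def2-SVP in the gas phase. It also has a -49.3 kcal/mol reaction energy in electronic energy between the minima at the two ends of the path at ωB97M-V/def2-TZVP//B3LYP-D3(BJ)/def2-SVP in the gas phase. Its third figure is a -53.6 kcal/mol reaction energy in electronic energy between the separate, relaxed molecules of the two sides at ωB97M-V/def2-TZVP//B3LYP-D3(BJ)/def2-SVP in the gas phase. The blind forecast of -48.0 kcal/mol for the reaction energy in electronic energy between the separate, relaxed molecules of the two sides at ωB97M-V/def2-TZVP//B3LYP-D3(BJ)/def2-SVP in the gas phase was 5.6 kcal/mol too high.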